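Look at the drawn structures: `CC(CCS(=O)(=O)C[C@H:2](CO)O)(C)N(Cl)Cl.O=C1c2c(C([N:8]1[O:1])=O)cccc2>>C(CC(C)(N(Cl)Cl)C)S(C[C:2](O)CO)(=O)=O.c1ccc2c(C([N:8]([OH:1])C2=O)=O)c1`. On the left, H2 is bonded to C2, a carbon that also bears a hydroxyl group, a hydroxymethyl group and the methylene next to the sulfonyl group. O1 is the oxygen on N8 of the phthalimide oxyl. In the product the former H2 is bonded to O1, and C2 no longer bears it. The C2-H2 bond breaks and the H2-O1 bond forms. This is a hydrogen atom transfer to the phthalimide N-oxyl radical.

What has to be known? How large is the barrier, and what do C2-H2 and H2-O1 measure at the transition state?

The forecaster had the drawings, the bonds that change, the method and the questions, and no number. The forecaster reasoned that the lone pairs of the hydroxyl oxygen should weaken the carbon-hydrogen bond at C2. It expected that bond to stay somewhat stronger than the fairly weak oxygen-hydrogen bond being formed. The forecaster concluded that the step should be mildly endothermic. That would make the transition state slightly late, with H2 somewhat closer to O1 than to C2. The oxyl radical should favour a hydridic carbon-hydrogen bond, and the forecaster thought that the sulfonyl and hydroxymethyl groups would withdraw electron density from C2. That polar mismatch should add a modest amount to the barrier. Loss of zero-point energy in the carbon-hydrogen stretch should take something off the electronic barrier, while a tighter hold between the partners would add a little back.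

What does the barrier come to, then? Energies are gas-phase free energy (low modes treated after Grimme, 1 atm and 298 K), measured from the two partners' complex. The source of both energies and geometries is the neural network potential OrbMol v2. The potential imitates ωB97M-V with def2-TZVPD. A small network taught on like steps at the potential's target DFT level corrected each electronic energy. The calculation arrives at an activation barrier of 18.0 kcal/mol; the blind forecast of 16.0 kcal/mol for the barrier turned out 2.0 kcal/mol too low. The start is one located arrangement of the partners, in one conformer, which need not be the lowest.

And the balance of the step as a whole? The two sides differ by a reaction energy that comes to 2.7 kcal/mol from one end of the path to the other, where the products stay together as one complex.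

A further bond deserves a question: how does N8-O1 compare across the three pictures? The computed structures have N8-O1 measuring 1.25 Å in the path's first minimum, then N8-O1 measuring 1.33 Å at the transition state, and N8-O1 measuring 1.36 Å at the path's end.

What of the bond being broken? It comes in at C2-H2 measuring 1.10 Å in the path's first minimum. Against that stands C2-H2 measuring 1.32 Å at the saddle; the guess of 1.31 Å for C2-H2 ended up 0.01 Å too short.

Which lengths belong to the bond being formed? The optimised product has an H2-O1 distance of 0.99 Å at the end of the path. The saddle point, for its part, has H2-O1 measuring 1.23 Å in the transition state. The guess of 1.20 Å for H2-O1 was 0.03 Å too short. Not drawn is a hydrogen bond at the end, from the former H2 to a hydroxyl oxygen (two bonds from C2). The correction enters the electronic energy only, and the thermal terms are the potential's own.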